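I start at the reactant end of the path, with the structures in front of me. Here is the step as drawn: `Fc1c(F)c(F)c(-c2cn[c:4]([N:8]=[N+:1]=[N-:6])[n:2]c2)c(F)c1F>>Fc1c(F)c(F)c(-c2cn[c:4]3[n:8][n:1][n:6][n:2]3c2)c(F)c1F`. The step drawn here, read from left to right, is an azide-tetrazole ring closure.

I read the left side atom by atom. There is a six-membered ring with two nitrogens in it, a pyrimidine. A pentafluorophenyl group hangs on one ring carbon. Five fluorines, I count them. Across the ring from that group stands C4, and C4 has two ring nitrogens as neighbours. One of them is N2. C4 also carries the azide chain: N8 is attached to C4, N1 stands in the middle with a formal plus charge, and N6 is the end of the chain with a formal minus charge. N6 has one neighbour here, and that neighbour is N1.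

Now the right side. A five-membered ring of four nitrogens and one carbon is fused to the six-membered ring. I walk round it: C4, N8, N1, N6, N2, and back to C4. The formal charges are gone from the drawing. Both sides hold the same atoms. Nothing enters and nothing leaves.

Which bonds change? N2-N6 forms. That is the new bond, and it closes the ring. The bond orders are of Wiberg's kind, in the IAO basis. In those terms C4-N8 goes up in order and N1-N6 goes down. I keep these bonds in mind.

Three things are open. How high is the saddle point? Where on the stretch of changing bonds does it lie? In how many stages do the bonds change?

I need a scale for the energies now. What follows is electronic energy at B3LYP-D3(BJ)/def2-SVP in the gas phase wherever nothing else is named, with each barrier counted from the minimum at the reactant end of the path.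

I go onto the path and look at the gap between the end of the chain and the ring nitrogen. I take a point near the start of the stretch. At 3% of the stretch of the path in which the bonds change the electronic energy at B3LYP-D3(BJ)/def2-SVP in the gas phase is 17.9 kcal/mol above the minimum at the reactant end of the path, with N2-N6 at 2.37 Å (bond order 0.10).

Next I look for the top of the climb. The transition state lies at 49% of the stretch of the path in which the bonds change. In the calculation the climb to it comes out as a barrier of 25.2 kcal/mol in electronic energy above the minimum at the reactant end of the path at B3LYP-D3(BJ)/def2-SVP in the gas phase. Right beside it stands a barrier of 24.4 kcal/mol in electronic energy above the minimum at the reactant end of the path at ωB97M-V/def2-TZVP//B3LYP-D3(BJ)/def2-SVP in the gas phase.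

How far have the bond changes come at that saddle point? Judged by how far the bond changes have come, the transition state is early. And where does the new bond stand in its own change? N2-N6 is half changed at 59% of the stretch of the path in which the bonds change. That leaves the question of stages. Along the path the bonds change in one stage.

Now I go past the saddle point, toward the other edge of the stretch. The bond to read is still N2-N6. At 98% of the stretch of the path in which the bonds change the electronic energy at B3LYP-D3(BJ)/def2-SVP in the gas phase is 11.8 kcal/mol above the minimum at the reactant end of the path, with N2-N6 at 1.43 Å (bond order 1.10). At 98% of that stretch the path is not yet at its end: the energy there lies 4.4 kcal/mol above the minimum at the product end of the path. The calculation gives a 7.4 kcal/mol reaction energy in electronic energy between the minima at the two ends of the path at B3LYP-D3(BJ)/def2-SVP in the gas phase.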